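A: Start with what is drawn. The reactant is `[H]/N=[C:7](N(C)N)\[N:1]=[C:5](\C)[NH2:3]`. C7 carries an imino nitrogen, a methylhydrazino group and N1. N1 is doubly bonded to C5, and C5 carries a methyl group and the amino nitrogen N3.

B: And the products?

A: `[H]/N=[C:7](/N(C)N)[NH2:3]` and `C[C:5]#[N:1]`. The amino group moves across. C7-N3 forms, C7-N1 breaks and C5-N3 breaks. What remains of C5 and N1 leaves as the nitrile.

B: So C7, N1, C5 and N3 are the reacting atoms, and they form a ring of four atoms at the transition state. What would one expect from the structures alone?

A: A forecaster who saw no number reasoned that C7 could take up the lone pair of N3 and then let N1 go. It reasoned that the carbon left over would be flanked by three nitrogens and so would tolerate that loss. It expected C5-N3 to finish breaking only afterwards, because the methyl group on C5 was thought to be too weak a helper. So C7-N1 should change before C5-N3.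

B: And the height and position of the saddle point?

A: The forecaster argued that a four-membered arrangement would suffer from poor orbital overlap, so the barrier should be appreciable. It pictured one bond partly made and one partly broken at the top, so the transition state should be central. The forecaster thought that the making and the final breaking would be separated in sequence, so the path should run in two stages.

B: Then let us walk the path. Conventions, please.

A: For the energies, energies are given in electronic energy at B3LYP-D3(BJ)/def2-SVP in the gas phase, unless something else is named, and a barrier is counted from the minimum at the reactant end of the path. For the bonding, charges are IAO charges and bond orders are Wiberg bond orders in the IAO basis.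

B: Where do the four atoms stand at the reactant end of the stretch?

A: Look at the gap between C7 and N3 and at the two bonds that are to be given up: 1% into the stretch of the path in which the bonds change, the electronic energy at B3LYP-D3(BJ)/def2-SVP in the gas phase stands at 15.1 kcal/mol above the minimum at the reactant end of the path; C7-N3 is 2.46 Å long (bond order 0.01), C7-N1 is 1.44 Å long (1.01), C5-N3 is 1.41 Å long (1.11).

B: Where along the stretch is the top?

A: The transition state lies at 56% of the stretch of the path in which the bonds change. On its position: the blind forecast that the transition state would be central holds: judged by how far the bond changes have come, the transition state is central.

B: How high is it?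

A: The climb comes out as a barrier of 78.7 kcal/mol in electronic energy above the minimum at the reactant end of the path at B3LYP-D3(BJ)/def2-SVP in the gas phase. A second level on the same geometry has a barrier of 77.8 kcal/mol in electronic energy above the minimum at the reactant end of the path at ωB97M-V/def2-TZVP//B3LYP-D3(BJ)/def2-SVP in the gas phase.

B: Against the number put forward beforehand?

A: The blind forecast of 40.0 kcal/mol for the barrier in electronic energy above the minimum at the reactant end of the path at B3LYP-D3(BJ)/def2-SVP in the gas phase came out 38.7 kcal/mol too low.

B: Now the sequence of the two breaking bonds.

A: The midpoints are what there is to go by. C7-N1 is half changed at 48% of the stretch of the path in which the bonds change, and C5-N3 is half changed at 66% of that stretch. As to which goes ahead, the blind forecast that C7-N1 would change before C5-N3 along the path has the numbers leaning in its favour: they put C7-N1 ahead, though not by enough on every measure for a firm call.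

B: And the new bond?

A: C7-N3 is half changed at 54% of the stretch of the path in which the bonds change. That is slightly after C7-N1, so the midpoints do not bear out the guess that C7 would take up N3 before letting N1 go.

B: Does the path show separate phases?

A: Regarding its shape, the blind forecast that the path would run in two stages does not hold: along the path the bonds change in one stage.

B: Finish at the product end. What do the nitrile fragment and the new amino carbon look like there?

A: Look at the same three contacts once more: 99% into the stretch of the path in which the bonds change, the electronic energy at B3LYP-D3(BJ)/def2-SVP in the gas phase stands at 32.3 kcal/mol above the minimum at the reactant end of the path; C7-N3 is 1.42 Å long (bond order 1.04), C7-N1 is 2.62 Å long (0.01), C5-N3 is 2.32 Å long (0.07).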